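Question: for the rearrangement `C/[C:6](O)=[N:7]/C[CH2:9][NH:5]O>>C[C:6](O)([N:7]1C[CH2:9]1)[NH:5]O`, what did a forecast made from the structures alone say about the barrier, about the lengths of N5-C6 and C9-N5 at the transition state and about the position of that transition state, and what does the calculation give for each?

The forecaster could see the two drawn structures, the list of bonds that change, and the level and medium of the calculation. No energy, no length, no bond order and no charge was available to it. The reactant `C/[C:6](O)=[N:7]/C[CH2:9][NH:5]O` is an open chain. C6 carries a methyl group and a hydroxyl group and is drawn with a double bond to N7. From N7 a chain of two methylene carbons runs to N5, and the methylene next to N5 is C9. N5 carries a hydrogen and a hydroxyl group. The product `C[C:6](O)([NH:5]O)[N:7]1C[CH2:9]1` has N7 in a three-membered ring with the two methylene carbons, and C6 now bears the methyl group, the hydroxyl group, N7 and N5. To get from one to the other, N5-C6 forms, C9-N7 forms and C9-N5 breaks. The bond C6-N7 drops to a single bond. At the transition state the reacting atoms N5, C6, N7 and C9 form a ring of four atoms.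

The forecaster reasoned that a shift through four centres would suffer from poor overlap of the orbitals. It reasoned that closing a small ring in the same step would add to the cost. The forecaster judged that the lone pair on N5 and the hydroxyl group on C6 would give only small help against this cost. From this it expected a high barrier. The forecaster thought that giving up the double bond for a small ring and a carbon with three heteroatoms would cost energy, so it expected a transition state that lies close to the product. The breaking bond from C9 to N5 should then be stretched a good way at the saddle point. The forming bond from N5 to C6 should already be fairly advanced there, in the forecaster's view.

Now the calculation, starting with the geometry. On the side of the forming bond, the optimised saddle point has N5-C6 measuring 1.50 Å at the transition state, and the path ends with N5-C6 measuring 1.46 Å at the product end of the path. The blind forecast of 1.95 Å for N5-C6 at the transition state is 0.45 Å longer than the calculated value. The bond that breaks starts as C9-N5 measuring 1.46 Å at the reactant end of the path, and the saddle point shows C9-N5 measuring 2.24 Å at the transition state. For this second distance, the forecast of 2.15 Å for C9-N5 is 0.09 Å shorter than the calculated value and counts as a hit. The third bond, which closes the small ring, appears as C9-N7 measuring 2.17 Å.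

How far has each bond come in terms of bond order? Here bond orders are Wiberg bond orders in the IAO basis and charges are IAO charges, at B3LYP-D3(BJ)/def2-SVP. In the computed structure, N5-C6 has covered 90% of the way to its product bond order at the transition state, and C9-N5 has covered 66% of the way to its product bond order. For the ring-closing bond, C9-N7 has covered 44% of the way to its product bond order. Over the whole set, on average the three forming and breaking bonds stand at 66% of their change in bond order. As to where the saddle point lies on the path, the blind forecast that the transition state would be late holds: the saddle point is late.

What remains is the height of the saddle point. For all that comes now, energies are given in electronic energy at ωB97M-V/def2-TZVP//B3LYP-D3(BJ)/def2-SVP in the gas phase, unless something else is named, and a barrier is counted from the minimum at the reactant end of the path. Two other functionals were applied to the same geometries. One of them yields a 72.7 kcal/mol barrier in electronic energy above the minimum at the reactant end of the path at B3LYP-D3(BJ)/def2-SVP in the gas phase. The other yields a 77.5 kcal/mol barrier in electronic energy above the minimum at the reactant end of the path at M06-2X/def2-TZVP//B3LYP-D3(BJ)/def2-SVP in the gas phase. The reference calculation arrives at a 75.1 kcal/mol barrier in electronic energy above the minimum at the reactant end of the path at ωB97M-V/def2-TZVP//B3LYP-D3(BJ)/def2-SVP in the gas phase. The blind forecast of 62.0 kcal/mol for the barrier in electronic energy above the minimum at the reactant end of the path at ωB97M-V/def2-TZVP//B3LYP-D3(BJ)/def2-SVP in the gas phase lies 13.1 kcal/mol under the calculated value.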